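`[Cu:4]<-1(<-[CH:3](COc2ccccc2[C@@H]([NH:1]c2cccc(F)c2)[C@H]2C(=O)CCCC2)=[CH2:6]1)([B:2]1OC(C)(C)C(C)(C)[O:5]1)<-[P:7](C)(C)C`

The organic partner is a terminal alkene, held side-on on Cu4 through C3 and C6, and C3 carries an aryloxymethyl group whose ring leads on to a fluoroanilino group and a cyclohexanone. The step on paper: `[Cu:4]<-1(<-[CH:3](COc2ccccc2[C@@H]([NH:1]c2cccc(F)c2)[C@H]2C(=O)CCCC2)=[CH2:6]1)([B:2]1OC(C)(C)C(C)(C)[O:5]1)<-[P:7](C)(C)C>>[Cu:4]([C@@H:3]([CH2:6][B:2]1[O:5]C(C)(C)C(O1)(C)C)COc1ccccc1[C@@H]([NH:1]c1cccc(F)c1)[C@@H]1CCCCC1=O)<-[P:7](C)(C)C`. The step is the shift of a boryl group from copper to the end carbon of a bound alkene. By the drawing, C6-B2 forms while Cu4-B2 and Cu4-C6 break. At the start Cu4 carries trimethylphosphine, and the same copper holds a pinacol boryl group through B2. In the final form, Cu4 sits on C3 and the phosphine, and C6 is a methylene group linking C3 to the pinacol boryl group. Behind both energies and geometries stands OrbMol v2 (a neural network potential); OrbMol v2 approximates ωB97M-V/def2-TZVPD, and a small network trained at that level on similar steps corrected both geometries and energies. The complex was treated as a singlet throughout. The drawing fixed the direction of addition, the calculation did not find it, and the direction that puts Cu4 on C6 is not told here. No other reactive group of the molecule was tested.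

The forecaster was given the structures, the type of step, the method and a remark on the start, and no number. The forecaster read the start as a trigonal copper complex with a strongly donating boryl group, a phosphine and the side-on alkene, and it judged the step mainly a four-centre migration helped by the empty p orbital on boron. It reasoned that boron would go to the unhindered terminal carbon C6, leaving copper on C3, where the neighbouring electron-withdrawing aryloxymethyl group would stabilise the developing carbon-copper bond. It judged the small phosphine a weaker donor than a carbene-type ligand, leaving copper somewhat more electrophilic and the four-centre arrangement little crowded, and it treated the ketone, amine and fluoroaryl portion as mostly a spectator. It expected a modest barrier, as the alkene was already bound and only part of the copper-boron bond had to go while the boron-carbon bond formed. It reasoned that strong boron-carbon and copper-carbon bonds replacing a weak side-on contact and a copper-boron bond, with a nearly linear alkylcopper phosphine as the product, made the step clearly downhill. It also expected an early saddle point, with Cu4-B2 stretched only modestly.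

Now the calculation, energies first. Barriers are counted from the starting minimum, as gas-phase electronic energy. The step costs a climb of 12.9 kcal/mol to the saddle point. One starting conformer underlies the barrier. The guess for the barrier, 11.0 kcal/mol, ended up 1.9 kcal/mol too low. Counted from the start, the final form is 20.9 kcal/mol lower, and leaving it takes an activation barrier of 33.8 kcal/mol for the way back. The guess for the end minus the start, -24.0 kcal/mol, proved 3.1 kcal/mol too low. The electronic energies hold no zero-point energy.

Next the atoms, starting with the boron that moves. Cu4-B2 is 2.03 Å at the start and 2.08 Å in the transition state. For Cu4-B2 at the saddle point the guess was 2.17 Å, 0.09 Å too long. C6-B2 is 1.56 Å at the end. The saddle-point length of C6-B2 is left out, as the method fixes it less well. The old alkene carbons tell the other half of the story. C3-C6 goes from 1.39 Å through 1.48 Å in the transition structure to 1.55 Å. Cu4-C6 passes from 2.04 Å through 2.03 Å at the transition state to 3.02 Å, and Cu4-C3 moves from 2.08 Å through 1.99 Å in the transition state to 1.97 Å. Cu4-P7 stands at 2.16 Å in the transition state, against 2.24 Å at the start and 2.22 Å at the end. Last pair to log: the amine hydrogen H1 and the boryl oxygen O5. At the start the distance H1···O5 is 2.0 Å, at the saddle point 2.1 Å, at the end 2.1 Å.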